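`C1N[CH2:8][C:1]1(C[CH:3]=[O:7])[OH:5]`

A: Start with the bonds. C3-C8 forms and O7-H5 forms; C8-C1 breaks and O5-H5 breaks. That is the whole ledger for `C1N[CH2:8][C:1]1(C[CH:3]=[O:7])[OH:5]>>C1N[CH2:8][CH:3]([OH:7])C[C:1]1=[O:5]`.

B: Read it off the drawing for me. Where does each atom stand in `O=CCC1(O)CNC1`?

A: C1 is a ring carbon of a four-membered ring that also holds the nitrogen. C1 carries the hydroxyl group, O5 with H5, and a side chain of one methylene that ends in the aldehyde, C3 with O7. C8 is the ring methylene next to C1.

B: So C8 leaves C1 and attaches to the aldehyde carbon, while H5 passes from one oxygen to the other.

A: Yes. C1-O5 rises to a double bond, C3-O7 drops to a single bond. The side chain is taken into the ring, and `[O:5]=[C:1]1CN[CH2:8][CH:3]([OH:7])C1` has a six-membered ring with a ketone at C1 and a hydroxyl group at C3.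

B: And the saddle point?

A: There the reacting atoms form a ring of six atoms: C1, O5, H5, O7, C3, C8.

B: Then the questions. How high is the barrier for this step? And what does the number become when other levels are applied to the same stationary points?

A: The convention comes before any energy: the level is B3LYP-D3(BJ)/def2-SVP in the gas phase and the energies are given in electronic energy, unless something else is named; a barrier is counted from the minimum at the reactant end of the path. The other levels are single points on the structures optimised there.

B: Begin with the geometry's own level.

A: For the climb the calculation finds a 47.2 kcal/mol barrier in electronic energy above the minimum at the reactant end of the path at B3LYP-D3(BJ)/def2-SVP in the gas phase.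

B: Now the same level with the dispersion term left out.

A: That evaluation yields a 48.6 kcal/mol barrier in electronic energy above the minimum at the reactant end of the path at B3LYP/def2-SVP//B3LYP-D3(BJ)/def2-SVP in the gas phase.

B: And the two levels with the triple-zeta basis set?

A: One of them returns a 53.3 kcal/mol barrier in electronic energy above the minimum at the reactant end of the path at M06-2X/def2-TZVP//B3LYP-D3(BJ)/def2-SVP in the gas phase. From the other comes a 54.2 kcal/mol barrier in electronic energy above the minimum at the reactant end of the path at ωB97M-V/def2-TZVP//B3LYP-D3(BJ)/def2-SVP in the gas phase.

B: What about the energy between the two minima?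

A: At the home level the step has a reaction energy of -19.8 kcal/mol in electronic energy between the minima at the two ends of the path at B3LYP-D3(BJ)/def2-SVP in the gas phase. With the dispersion term removed it is a reaction energy of -19.2 kcal/mol in electronic energy between the minima at the two ends of the path at B3LYP/def2-SVP//B3LYP-D3(BJ)/def2-SVP in the gas phase.

B: And the remaining two?

A: In the same order as before, the computed values are a reaction energy of -20.0 kcal/mol in electronic energy between the minima at the two ends of the path at M06-2X/def2-TZVP//B3LYP-D3(BJ)/def2-SVP in the gas phase and a reaction energy of -19.5 kcal/mol in electronic energy between the minima at the two ends of the path at ωB97M-V/def2-TZVP//B3LYP-D3(BJ)/def2-SVP in the gas phase.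

B: Now the shifts of the barrier against the geometry's own level. What does the dispersion term do?

A: At B3LYP-D3(BJ)/def2-SVP, in electronic energy, the D3(BJ) dispersion term lowers the barrier, counted from the minimum at the reactant end of the path, by 1.4 kcal/mol.

B: And the two single-point levels?

A: Going from B3LYP-D3(BJ)/def2-SVP to M06-2X/def2-TZVP//B3LYP-D3(BJ)/def2-SVP, in electronic energy in the gas phase, raises the barrier, counted from the minimum at the reactant end of the path, by 6.1 kcal/mol.

B: The last one?

A: Going from B3LYP-D3(BJ)/def2-SVP to ωB97M-V/def2-TZVP//B3LYP-D3(BJ)/def2-SVP, in electronic energy in the gas phase, raises the barrier, counted from the minimum at the reactant end of the path, by 7.0 kcal/mol.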